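In `[CH:4]#[C:1][CH2:2][O:3][C:5](=[CH2:7])O[Si](C)(C)C`, C5 carries a trimethylsilyloxy group and the ring-forming oxygen O3, and a double bond joins it to the methylene end C7. O3 links C5 to the methylene carbon C2, and C2 stands next to the alkyne C1-C4, whose terminal carbon C4 bears one hydrogen. The product `[CH2:2]=[C:1]=[CH:4][CH2:7][C:5](=[O:3])O[Si](C)(C)C` shows what has to happen. C7-C4 forms and O3-C2 breaks. C5-O3 rises to a double bond, so an ester carbonyl appears, and C7-C5 drops to a single bond. C2-C1 rises to a double bond and the triple bond C1-C4 becomes a double bond, so C2, C1 and C4 end up as an allene. At the transition state the reacting atoms C7, C5, O3, C2, C1 and C4 form a ring of six atoms.

From these structures one would expect a single cyclic transition state, with both bonds changing in one event and the path running in one stage. The forecaster reasoned that O3-C2 should change first. The forecaster thought the silyloxy group on C5 would stabilise positive character at C5 as O3-C2 stretches. C4 would have to bend to build the allene, and that bending was thought to be costly, so C7-C4 should lag. The forecaster pictured a transition state with O3-C2 stretched and C7-C4 still long. The forecaster argued that distorting the linear alkyne should push the barrier up, while the forming ester group should keep it in check. The forecaster concluded that the transition state would be central.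

The energies of the path need a convention: the level is B3LYP-D3(BJ)/def2-SVP in the gas phase and the energies are given in electronic energy, unless something else is named; a barrier is counted from the minimum at the reactant end of the path. By bond order is meant the Wiberg bond order in the IAO basis, by charge the IAO charge.

The shape of the path comes next. The blind forecast that the path would run in one stage holds: the path runs in one stage.

What to look at on the way up is the gap between C7 and C4 and the length of O3-C2. In the calculation, 38% into the stretch of the path in which the bonds change, the electronic energy at B3LYP-D3(BJ)/def2-SVP in the gas phase stands at 18.1 kcal/mol above the minimum at the reactant end of the path; C7-C4 is 2.20 Å long (bond order 0.33), O3-C2 is 1.65 Å long (0.65). The transition state lies at 38% of the stretch of the path in which the bonds change. The blind forecast that the transition state would be central does not hold: judged by how far the bond changes have come, the transition state is early.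

The climb to this transition state comes out as an 18.1 kcal/mol barrier in electronic energy above the minimum at the reactant end of the path at B3LYP-D3(BJ)/def2-SVP in the gas phase. Beside it stands a 23.0 kcal/mol barrier in electronic energy above the minimum at the reactant end of the path at ωB97M-V/def2-TZVP//B3LYP-D3(BJ)/def2-SVP in the gas phase. The blind forecast of 26.0 kcal/mol for the barrier in electronic energy above the minimum at the reactant end of the path at B3LYP-D3(BJ)/def2-SVP in the gas phase came out 7.9 kcal/mol too high.

Do the two bonds change in sequence, or in one movement? At the saddle point the calculation finds this: C7-C4 and O3-C2 are about equally far along at the transition state. Over the whole stretch, C7-C4 reaches half of its change at 49% of the stretch of the path in which the bonds change, and O3-C2 reaches half of its change at 50% of that stretch. The blind forecast that O3-C2 would change before C7-C4 along the path stays open: the calculation does not settle it.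

Beyond the saddle point, the same two bonds remain the ones to watch, now on the way towards the allene and the ester. Further down the computed path, 74% into the stretch of the path in which the bonds change, the electronic energy at B3LYP-D3(BJ)/def2-SVP in the gas phase stands at 5.0 kcal/mol below the minimum at the reactant end of the path; C7-C4 is 1.76 Å long (bond order 0.83), O3-C2 is 2.02 Å long (0.17).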